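As drawn, the nitrile oxide `Clc1ccccc1[C:3]#[N+:1][O-:4]` has an ortho-chlorophenyl ring on C3, and C3 is triply bonded to N1, which carries O4. The alkyne `CO[C:8]#[C:2]C` has a methoxy group on C8 and a methyl group on C2. The reacting ends of the nitrile oxide are C3 and O4, and the ends of the triple bond are C2 and C8, so two pairings are possible. On the methoxy-bearing carbon at oxygen path, C3-C2 and O4-C8 form, giving `CO[c:8]1[o:4][n:1][c:3](-c2ccccc2Cl)[c:2]1C`, with the methoxy group on the ring carbon bonded to O4 and the methyl group on the ring carbon bonded to C3. On the methoxy-bearing carbon at carbon path, C3-C8 and O4-C2 form, giving `CO[c:8]1[c:3](-c2ccccc2Cl)[n:1][o:4][c:2]1C`, where the two groups have traded places. In each case two new bonds form, and the product has a five-membered ring made of O4, N1, C3, C2 and C8. The chlorophenyl ring stays on C3 in both products, and the fork lies only in which alkyne carbon meets which end of the nitrile oxide.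

From the structures alone, the forecaster reasoned that the methoxy oxygen would push electron density through the triple bond onto C2. The forecaster thought that the methyl group on C2 would reinforce this mildly, which is probably mistaken, since a methyl group there tends to push electron density the other way, towards C8. It reasoned that C3 would be the most electrophilic site of the nitrile oxide and that O4 would be its nucleophilic end. The forecaster judged that C3 with C2 and O4 with C8 would be the matched pairing. It argued that the rival pairing would be mismatched in polarity and would cost real energy. The forecaster expected that the methoxy-bearing carbon at oxygen path would have the lower barrier, and it also guessed how wide the gap would be.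

Unless the sentence names something else, read every energy as electronic energy at ωB97M-V/def2-TZVP on geometries from B3LYP-D3(BJ)/def2-SVP in the gas phase and every barrier as measured from the separated molecules. The blind forecast that the methoxy-bearing carbon at oxygen path would have the lower barrier holds: the barrier in electronic energy above the separated molecules at ωB97M-V/def2-TZVP//B3LYP-D3(BJ)/def2-SVP in the gas phase on the methoxy-bearing carbon at carbon path, 16.2 kcal/mol, is higher than that on the methoxy-bearing carbon at oxygen path, 14.8 kcal/mol. As for the size of the gap, the blind forecast of 4.0 kcal/mol for the gap by which the methoxy-bearing carbon at oxygen path would lie below the other, both barriers taken in electronic energy above the separated molecules at ωB97M-V/def2-TZVP//B3LYP-D3(BJ)/def2-SVP in the gas phase, came out 2.6 kcal/mol too large. Stated as a difference between the two paths, the barrier in electronic energy above the separated molecules at ωB97M-V/def2-TZVP//B3LYP-D3(BJ)/def2-SVP in the gas phase of the methoxy-bearing carbon at carbon path lies 1.4 kcal/mol above that of the methoxy-bearing carbon at oxygen path. The methoxy-bearing carbon at oxygen path is favoured over the methoxy-bearing carbon at carbon path, of the paths computed.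

The geometries come next. At each transition state the reacting atoms form a ring of five atoms, and the partners across the forming bonds differ. One saddle point has 2.23 Å for C3-C2 and 2.49 Å for O4-C8 at the transition state of the methoxy-bearing carbon at oxygen path. The other has 2.22 Å for C3-C8 and 2.37 Å for O4-C2 at the transition state of the methoxy-bearing carbon at carbon path. A length is one measure of progress, and bond order is another. By bond order is meant the Wiberg bond order in the IAO basis, at B3LYP-D3(BJ)/def2-SVP. How far have the two forming bonds come on each path? The mean share of their change in bond order that the two forming bonds have made at the transition state of the methoxy-bearing carbon at oxygen path, 17%, and that at the transition state of the methoxy-bearing carbon at carbon path, 19%, are about the same. As to the position along the path, the transition state is early in both paths.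

The synchronicity of each transition state is a separate question. The synchronicity at the transition state of the methoxy-bearing carbon at oxygen path, 0.77, is smaller than that at the transition state of the methoxy-bearing carbon at carbon path, 0.86.

Each path ends in its own ring product, and the two products carry the same groups at different ring positions. The reaction energy in electronic energy between the separate, relaxed molecules of the two sides at ωB97M-V/def2-TZVP//B3LYP-D3(BJ)/def2-SVP in the gas phase on the methoxy-bearing carbon at oxygen path, -92.9 kcal/mol, is lower than that on the methoxy-bearing carbon at carbon path, -87.5 kcal/mol.

One further pair of barriers completes the comparison. The barrier in electronic energy above the separated molecules at B3LYP-D3(BJ)/def2-SVP in the gas phase on the methoxy-bearing carbon at carbon path, 12.0 kcal/mol, is higher than that on the methoxy-bearing carbon at oxygen path, 10.0 kcal/mol.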